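`Clc1ccc(/[CH:8]=[S+:6]/[O-:1])cc1.FC(F)(F)[C:4]#[CH:9]>>FC(F)(F)[C:4]1=[CH:9][C@H:8](c2ccc(Cl)cc2)[S:6][O:1]1`

`Clc1ccc(/[CH:8]=[S+:6]/[O-:1])cc1.Cl[C:4]#[CH:9]>>Clc1ccc([C@H:8]2[S:6][O:1][C:4](Cl)=[CH:9]2)cc1`

Taken from left to right as drawn, each of the two reactions is a 1,3-dipolar cycloaddition of a sulfine (a thiocarbonyl oxide) to an alkyne.

Common to both reactions is the sulfine on the left-hand side: C8 carries a chlorophenyl group and a hydrogen and is double-bonded to S6, and S6, with a formal positive charge, is bonded to O1, with a formal negative charge. Its partner on that side is in each case a terminal alkyne, with a triple bond between C4 and C9 and a hydrogen on C9. The right-hand side of each reaction is one molecule, a five-membered ring of O1, S6, C8, C9 and C4, and the two formal charges of the sulfine are absent from it. This ring holds two bonds that the left-hand side lacks: C8-C9 and O1-C4 are new. C8-S6 drops to a single bond, and C9-C4, triple on the left, is a double bond in the ring. No link between labelled atoms is lost outright; the sulfine and the alkyne are joined at both ends. The one group that differs is the substituent on C4: the trifluoromethyl member has a trifluoromethyl group there and the chloro member a chlorine atom. On the left-hand side this group stands on the alkyne carbon C4, directly on an atom whose bonds change. On the right-hand side it stands on that same atom, now the ring carbon bonded to O1 and double-bonded to C9.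

What is compared throughout is the electronic reaction energy in the gas phase; reaction energies are ranked with their signs, the more negative being the lower, and not ranked at 1.0 kcal/mol or less apart; the same structures, those optimised at B3LYP-D3(BJ)/def2-SVP, are used at both levels; right-hand side less left-hand side, taken between the separate, relaxed molecules of the two sides: that is either member's reaction energy. At B3LYP-D3(BJ)/def2-SVP the reaction energy of the trifluoromethyl member is -65.6 kcal/mol and that of the chloro member -66.5 kcal/mol; the two differ by 0.9 kcal/mol: too close to call. For the reaction energy at B3LYP-D3(BJ)/def2-TZVP the calculation returns -47.5 kcal/mol for the trifluoromethyl member and -49.5 kcal/mol for the chloro member, so that the chloro member lies 2.0 kcal/mol lower. Run the chloro member's reaction forwards and the trifluoromethyl member's backwards, on paper: the energy of that exchange is the chloro member's reaction energy less the trifluoromethyl member's. Putting B3LYP-D3(BJ)/def2-TZVP in place of B3LYP-D3(BJ)/def2-SVP shifts the trifluoromethyl member's reaction energy by +18.1 kcal/mol and the chloro member's by +17.0 kcal/mol; the difference was -0.9 kcal/mol and becomes -2.0 kcal/mol: a change of 1.1 kcal/mol. In this class, where 566 pairs of 461 reactions are counted, a reaction energy shifts by 18.9 kcal/mol in the median, a difference by 0.6 kcal/mol (sizes only); eight in ten differences change by 1.3 kcal/mol at most; ranking is possible at B3LYP-D3(BJ)/def2-SVP for 435 pairs: at B3LYP-D3(BJ)/def2-TZVP the ranking comes out the same in 389, opposite in none, too close to call in 46; the pairs counted for the class include this pair. If a pair is a new one of this class, the difference at B3LYP-D3(BJ)/def2-SVP is kept as the estimate at B3LYP-D3(BJ)/def2-TZVP, with 1.3 kcal/mol either way covering eight cases out of ten; the lower member stays the lower in 389 of 435 pairs that can be ranked; for a single reaction energy the median shift is 18.9 kcal/mol: at least twice a difference's 0.6 kcal/mol; agreement between the two settings is counted; the accuracy of either level is a separate matter. This pair's own difference changes by 1.1 kcal/mol between the two settings, within the rule's 1.3 kcal/mol; and a ranking is possible at B3LYP-D3(BJ)/def2-TZVP (the chloro member lower) but not at B3LYP-D3(BJ)/def2-SVP.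

How often such an estimate holds was counted on some computed cases of the class; for further cases it may hold less often.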